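`C/C(OC(C)C)=[C:2]1/[CH2:4][C:7](=O)[O:5]1`

C2 is the ring carbon that carries the side chain: a double bond out of the ring to a carbon bearing a methyl group and an isopropoxy group. The step as drawn is `C/C(OC(C)C)=[C:2]1/[CH2:4][C:7](=O)[O:5]1>>CC(OC(C)C)=[C:2]=[O:5].O=[C:7]=[CH2:4]`. As drawn, from left to right, this step is a [2+2] cycloreversion of a 4-alkylidene beta-lactone to two ketenes. On the left stands one molecule, the lactone `C/C(OC(C)C)=[C:2]1/[CH2:4][C:7](=O)[O:5]1`. Its ring has four atoms. Besides the side chain, C2 is bonded to the ring oxygen O5 and to the ring methylene C4. C4 carries two hydrogens and is joined to C7, the carbonyl carbon of the lactone. C7 has its carbonyl oxygen and a single bond to O5, which closes the ring. On the right stand two molecules. In the ketene `CC(=[C:2]=[O:5])OC(C)C`, C2 sits in the middle of the chain, doubly bonded to O5 on one side and to the carbon with the methyl and isopropoxy groups on the other. In the ketene `[CH2:4]=[C:7]=O`, C4 is a terminal methylene and C7 stands between it and the oxygen. Two bonds break: C4-C2 and C7-O5. O5-C2 rises to a double bond, and C4-C7 rises to a double bond. Both levels are run on one set of geometries, from B3LYP-D3(BJ)/def2-SVP; a reaction energy is the difference between the separate, relaxed molecules of the two sides; the comparison is of electronic energies in the gas phase. At B3LYP/def2-SVP this step's reaction energy is 34.1 kcal/mol; at B3LYP-D3(BJ)/def2-SVP it is 37.7 kcal/mol: a shift of +3.6 kcal/mol. Among the 54 steps counted for this class, the shift has its median at +3.9 kcal/mol; +3.2 kcal/mol to +5.5 kcal/mol holds eight of ten; this step is among those counted and lies inside that span. With a further step of this class in hand, the reaction energy at B3LYP-D3(BJ)/def2-SVP is estimated as the one at B3LYP/def2-SVP plus 3.9 kcal/mol, allowing 1.6 kcal/mol, that span's farthest reach from its median; such a margin covers the move from one level to the other and says nothing of the error left at the second. On this step: 34.1 kcal/mol plus 3.9 kcal/mol gives 38.0 kcal/mol; the calculation at B3LYP-D3(BJ)/def2-SVP has 37.7 kcal/mol; 0.3 kcal/mol apart, inside the margin.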